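`CC(C)/[CH:2]=[S+:8]/[O-:4].O=C[CH:3]=[CH2:7]`

An isopropyl group sits on C2 and a formyl group on C3 in the reaction as drawn: `CC(C)/[CH:2]=[S+:8]/[O-:4].O=C[CH:3]=[CH2:7]>>CC(C)[C@H:2]1[S:8][O:4][C@H:3](C=O)[CH2:7]1`. The step drawn here, read from left to right, is a 1,3-dipolar cycloaddition of a sulfine (a thiocarbonyl oxide) to an alkene. The sulfine is `CC(C)/[CH:2]=[S+:8]/[O-:4]`. Its carbon C2 carries one hydrogen and the isopropyl group and is joined by a double bond to S8, which bears a formal positive charge. S8 is bonded in turn to O4, which bears a formal negative charge. The alkene partner is `[CH2:7]=[CH:3]C=O`, an unsaturated aldehyde. Its double bond runs between C3 and C7: C3 carries one hydrogen and the formyl group, and C7 is a methylene end with two hydrogens. C2 and O4 are the two ends of the sulfine that meet the alkene. C2-C7 forms between the carbon end of the sulfine and the methylene end of the alkene. O4-C3 forms between the oxygen end and the alkene carbon that carries the formyl group. C2-S8 drops to a single bond, and C7-C3 drops to a single bond. The product, `CC(C)[C@@H:2]1[CH2:7][C@@H:3](C=O)[O:4][S:8]1`, is a saturated ring of five atoms in which sulfur and oxygen are neighbours, and it carries no formal charges. C2 now bears the isopropyl group, one hydrogen, S8 and C7, while C3 bears the formyl group, one hydrogen, O4 and C7. At the saddle point the reacting atoms form a ring of five atoms, with an exo shape and with the formyl group s-cis to the reacting C3-C7 double bond. Gas phase, electronic energies, barriers from the separated molecules; the geometries come from B3LYP-D3(BJ)/def2-SVP. This step's barrier is 4.6 kcal/mol at B3LYP-D3(BJ)/def2-SVP and 16.9 kcal/mol at ωB97M-V/def2-TZVP: it moves by +12.3 kcal/mol. Among the 423 steps of its class computed alike the median move is +11.7 kcal/mol; between +10.7 kcal/mol and +12.6 kcal/mol lie eight of ten: this step lies inside that span. A next step of this class computed alike: its barrier at B3LYP-D3(BJ)/def2-SVP plus the class's median, give or take 1.0 kcal/mol, is what to expect at ωB97M-V/def2-TZVP: it held in eight of ten or more of these steps. Held against this step: the sum, 16.3 kcal/mol, lies 0.6 kcal/mol from the barrier at ωB97M-V/def2-TZVP, 16.9 kcal/mol: inside the allowance.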